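`CCC(=O)c1ccc([C:2]#[N+:7][S-:6])cc1.Br[C:8]#[CH:3]>>CCC(=O)c1ccc(-[c:2]2[n:7][s:6][cH:3][c:8]2Br)cc1`

`COCc1ccc([C:2]#[N+:7][S-:6])cc1.Br[C:8]#[CH:3]>>COCc1ccc(-[c:2]2[n:7][s:6][cH:3][c:8]2Br)cc1`

As drawn, from left to right, either reaction is a 1,3-dipolar cycloaddition of a nitrile sulfide to an alkyne.

Both reactions use the same alkyne, bromoethyne, whose triple bond C8-C3 carries bromine on C8 and hydrogen on C3. Both also use the same reacting unit in the other molecule, a nitrile sulfide chain of C2, N7 and S6, drawn with a triple bond C2-N7, a formal positive charge on N7 and a formal negative charge on S6. In the propanoyl member and in the methoxymethyl member alike, two bonds form, C2-C8 and S6-C3, and no bond breaks as drawn. C2 thereby joins the bromine-bearing carbon, and S6 joins the carbon that bears hydrogen. C2-N7 and C8-C3, triple as drawn in the reactants, stand as ring bonds in the products. C2 is attached to a benzene ring, and the one change lies on this ring. On the ring carbon para to the one bearing C2, the propanoyl member has a propanoyl group, with its ketone carbon attached to the ring and carrying an ethyl chain. At that position, the methoxymethyl member has a methoxymethyl group, with its methylene carbon attached to the ring and carrying a methoxy oxygen. This group stands neither on a reacting atom nor next to one: the benzene ring lies between it and C2. Each product is an isothiazole, a five-membered ring of C2, N7, S6, C3 and C8, with bromine on C8, hydrogen on C3 and the para-substituted benzene ring on C2.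

The zero of both barriers is the separated molecules; no lower barrier is named where the two lie within 1.0 kcal/mol; every barrier below is computed at B3LYP-D3(BJ)/def2-SVP in the gas phase; both kinds of energy rest on the geometries computed at B3LYP-D3(BJ)/def2-SVP, and the harmonic frequencies are computed there too; a free energy here means 298.15 K and an ideal gas at 1 atm for every molecule; two freely moving molecules have become one body at the saddle point, which trades translation and rotation for vibration, and the free energy counts this trade where the electronic energy does not. In electronic energy the barrier is 9.2 kcal/mol for the propanoyl member and 7.6 kcal/mol for the methoxymethyl member: the two lie 1.6 kcal/mol apart, and the methoxymethyl member has the lower barrier. The propanoyl member comes to a barrier of 19.1 kcal/mol in free energy, the methoxymethyl member to one of 18.0 kcal/mol; the gap is 1.1 kcal/mol, and the lower barrier is the methoxymethyl member's. With the change of the kind of energy the propanoyl member's barrier moves by +9.9 kcal/mol and the methoxymethyl member's by +10.4 kcal/mol; the methoxymethyl member's barrier less the propanoyl member's makes a gap of -1.6 kcal/mol before the change and of -1.1 kcal/mol after, a move of 0.5 kcal/mol. For the 312 pairs counted in this class, which 247 reactions make up, the same change of the kind of energy moves a barrier by 11.5 kcal/mol in the median and a pair's gap by 0.4 kcal/mol, sizes without sign; eight of ten gaps move by 1.0 kcal/mol or less; among the 99 pairs with a called gap in electronic energy the order is the same in free energy for 73, the other way round for none and too close to call for 26; the count holds this pair too. Turning to a further pair of the class, the gap in free energy is usually found within 1.0 kcal/mol of the gap in electronic energy; the barriers themselves move at least twice as far: 11.5 kcal/mol in the median against 0.4 kcal/mol; how true the harmonic treatment is lies outside these numbers. Worked on this pair: a move of 0.5 kcal/mol, within the 1.0 kcal/mol that eight of ten keep; and the order stands: the lower barrier is the methoxymethyl member's in electronic energy and in free energy.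

How often such an estimate holds was counted on some computed cases of the class; for further cases it may hold less often.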